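The bonds to be made and broken are read from the labelled reaction `c1ccc([Se:8]c2ccccn2)nc1.FC(F)(F)[C:6](=[O:2])[O:7][OH:9]>>c1ccc([Se:8](c2ccccn2)=[O:9])nc1.FC(F)(F)[C:6]([OH:2])=[O:7]`. As drawn, from left to right, this step is an oxidation of a selenide to the selenoxide by a peracid. On the left stands the selenide `c1ccc([Se:8]c2ccccn2)nc1`: Se8 carries two pyridine rings, each a six-membered ring with one nitrogen atom, and each joined to Se8 through the ring carbon next to that nitrogen. The peracid `[O:2]=[C:6]([O:7][OH:9])C(F)(F)F` has a carbonyl carbon, C6, which bears a trifluoromethyl group, a double bond to O2 and a single bond to O7. O7 is linked to O9, and O9 carries H9, the one hydrogen of the molecule. On the right stand the selenoxide `[O:9]=[Se:8](c1ccccn1)c1ccccn1` and trifluoroacetic acid `[O:7]=[C:6]([OH:2])C(F)(F)F`. Two bonds are new on the product side: Se8-O9, drawn double, and H9-O2. Two bonds are gone: O9-H9 and O9-O7, the oxygen-oxygen link of the peracid. O9 passes from O7 to Se8, and H9 passes from O9 to O2. Se8, with two neighbours on the left, has three on the right. O9 ends bonded to Se8 alone. At C6 the two oxygens exchange roles: C6-O2 drops to a single bond, and O7-C6 rises to a double bond. O2, a terminal oxygen in the peracid, carries the former H9 in the acid, and O7 is the terminal oxygen there. No formal charge is drawn on any atom of the four molecules. The geometries come from B3LYP-D3(BJ)/def2-SVP and stay the same at both levels; each reaction energy is taken between the separate, relaxed molecules of the two sides; electronic energies in the gas phase are used throughout. At B3LYP/def2-SVP this step's reaction energy is -26.4 kcal/mol; at B3LYP-D3(BJ)/def2-SVP it is -27.8 kcal/mol: the reaction energy shifts by -1.4 kcal/mol. Among the 47 steps counted for this class, the shift has a median of -1.1 kcal/mol, eight of ten from -1.8 kcal/mol to -0.9 kcal/mol; this step, one of those counted, lies inside that span. With a further step of this class in hand, the reaction energy at B3LYP-D3(BJ)/def2-SVP is estimated as the one at B3LYP/def2-SVP less 1.1 kcal/mol, give or take 0.7 kcal/mol (how far that span reaches from its median); the margin tells how well the one level can stand in for the other in this class, not how accurate either is; 0.7 kcal/mol of margin on a median of 1.1 kcal/mol is more than half: what carries to a further step is the direction of the shift more than its size. On this step: -26.4 kcal/mol less 1.1 kcal/mol gives -27.5 kcal/mol; the value computed at B3LYP-D3(BJ)/def2-SVP is -27.8 kcal/mol; the two values lie 0.3 kcal/mol apart, inside the margin; if the 1.1 kcal/mol is left out, the gap comes to 1.4 kcal/mol.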